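`CC(=O)[C@H:6]1[CH:1]=[N:9][CH2:2]1`

Bonds to be made and broken, by label: C6-C2, C6-C1, N9-C2 and C1-N9, all of them in `CC(=O)[C@H:6]1[CH:1]=[N:9][CH2:2]1>>CC(=O)/[CH:6]=[CH:1]\[N:9]=[CH2:2]`. As drawn, from left to right, this step is a four-electron ring opening of a 1-azetine.

Taking the list one bond at a time. C6-C2 breaks. C6-C1 rises to a double bond. N9-C2 rises to a double bond. C1-N9 drops to a single bond. No pair of atoms becomes newly joined here: every pair bonded in the product is already bonded in the reactant, and the one pair that parts is C6 and C2.

Now the reactant, `CC(=O)[C@H:6]1[CH:1]=[N:9][CH2:2]1`. It is a four-membered ring of three carbons and one nitrogen. Walking round it: C6 is joined to C1, C1 to N9 by the ring's one double bond, N9 to C2, and C2 back to C6. C6 carries the acetyl group and one hydrogen, and it is drawn as a stereocentre with a defined configuration. C1 carries one hydrogen, C2 carries two, and N9 carries nothing beyond its two ring neighbours. The carbonyl carbon of the acetyl group is bonded directly to C6, so the carbonyl group stands next to one end of the breaking bond and one atom away from C1.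

The product, `[CH2:2]=[N:9]/[CH:1]=[CH:6]\C(C)=O`, holds no ring. It is an open chain running from the methyl group through the carbonyl carbon to C6, C1, N9 and C2. Along that chain the carbonyl group, C6-C1 and N9-C2 are the double bonds, and C1-N9 is the single bond between the last two. C2 closes the chain as a methylene end with its two hydrogens, while C6 and C1 carry one hydrogen each. The stereocentre at C6 is gone, and as drawn the acetyl group and N9 stand cis across C6-C1. The acetyl group itself stays on C6, and none of its bonds appears among the four that change.

How far a bond has come means the share that it has made of its change in Wiberg bond order between the path's two ends; energies are electronic, at B3LYP-D3(BJ)/def2-SVP, in the gas phase, counted from the minimum at the reactant end of the path. The barrier comes to 28.3 kcal/mol, the reaction energy to -9.4 kcal/mol. The saddle point in numbers: C6-C2 2.13 Å (bond order 0.54). The 284 steps of its class, computed alike, have a median of 46% for how far the breaking bond has come at the saddle point, and eight of ten lie between 44% and 50%; here it is 45%: this step lies at the lower edge of that span. Halved at the median of their reaction energies, -6.2 kcal/mol, these steps show a median of 45% at the saddle points of the more downhill half and of 47% in the other half: in this class the bonds have come less far at the saddle points of the more downhill steps; this step is of the more downhill half. Taken class by class, 87 classes computed alike: the classes' saddle points lie at a median of 27% in the third with the most downhill median reaction energies (-107.9 kcal/mol to -31.5 kcal/mol), 39% in the middle third, 51% in the third at the uphill end (-9.5 kcal/mol to +39.7 kcal/mol); this step's class, at -6.2 kcal/mol, belongs to the last third; for related steps textbooks know this direction, the more downhill the earlier the saddle point, as the Hammond postulate.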